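`C[C:8]1=[C:3](c2ccc(Cl)cc2)[CH2:7]O[CH2:9]1`

As a bench chemist I look first at what hangs on the ring. C7 and C9 are the two ring carbons joined to the oxygen, and each carries a hydrogen that leaves: H7 on C7 and H9 on C9. C7 is also joined to C3, which bears the chlorophenyl group. C9 is also joined to C8, which bears a methyl group. C3 and C8 share the ring double bond. The step as drawn is `C[C:8]1=[C:3](c2ccc(Cl)cc2)[CH2:7]O[CH2:9]1>>C[c:8]1[c:3](-c2ccc(Cl)cc2)[cH:7]o[cH:9]1.[H][H]`. As drawn, from left to right, this step is a loss of dihydrogen from a five-membered ring (a 1,4-elimination across the ring). H7-H9 forms, and H7-C7 and C9-H9 break.

The forecaster pictured one cyclic transition state, and it expected one saddle with no intermediate on either side. The forecaster reasoned that two strong carbon-hydrogen bonds must stretch before the new hydrogen-hydrogen bond can compensate, and it judged the barrier on that cost. The forecaster assumed that the overall change would be close to even or slightly uphill, so it expected the saddle near the middle of the path. The forecaster reasoned that the aryl group on C3 should ease the loosening of H7-C7 a little more than the methyl on C8 eases C9-H9, so it expected H7-C7 to change before C9-H9.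

On to the path itself. Barriers are counted from the minimum at the reactant end of the path; unless something else is named they are given in electronic energy, in the gas phase, at B3LYP-D3(BJ)/def2-SVP. The bond orders are of Wiberg's kind, in the IAO basis. Take the two leaving hydrogens, H7 and H9, and the carbons that hold them: 28% into the stretch of the path in which the bonds change, the electronic energy at B3LYP-D3(BJ)/def2-SVP in the gas phase stands at 48.3 kcal/mol above the minimum at the reactant end of the path; H7-H9 is 1.21 Å long (bond order 0.26), H7-C7 is 1.41 Å long (0.62), C9-H9 is 1.42 Å long (0.61).

Where does the transition state lie? The transition state comes at 37% of the stretch of the path in which the bonds change. The blind forecast that the transition state would be central holds: judged by how far the bond changes have come at the transition state, 48% on average (under 40% early, over 60% late), the transition state is central; the per cent of the stretch says where it lies on the way, which is another measure.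

How high is the climb? The calculation finds a barrier in electronic energy above the minimum at the reactant end of the path at ωB97M-V/def2-TZVP//B3LYP-D3(BJ)/def2-SVP in the gas phase that comes to 54.1 kcal/mol. Beside it stands a barrier in electronic energy above the minimum at the reactant end of the path at B3LYP-D3(BJ)/def2-SVP in the gas phase that comes to 51.2 kcal/mol. The blind forecast of 50.0 kcal/mol for the barrier in electronic energy above the minimum at the reactant end of the path at B3LYP-D3(BJ)/def2-SVP in the gas phase lies 1.2 kcal/mol under the calculated value and counts as a hit.

Do H7-C7 and C9-H9 change together or one after the other? The blind forecast that H7-C7 would change before C9-H9 along the path does not hold: along the path C9-H9 and H7-C7 change together. Taking each bond on its own, H7-C7 reaches half of its change at 37% of the stretch of the path in which the bonds change, and C9-H9 reaches half of its change at 37% of that stretch. On the shape of the profile, the blind forecast that the path would run in one stage holds: the path has a single stage.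

Now H7 and H9 once more, past the transition state: 71% into the stretch of the path in which the bonds change, the electronic energy at B3LYP-D3(BJ)/def2-SVP in the gas phase stands at 37.0 kcal/mol above the minimum at the reactant end of the path; H7-H9 is 0.79 Å long (bond order 0.84), H7-C7 is 1.86 Å long (0.12), C9-H9 is 1.88 Å long (0.11). At 71% of that stretch the path is not yet at its end: the energy there lies 23.7 kcal/mol above the minimum at the product end of the path. The step closes with a reaction energy in electronic energy between the minima at the two ends of the path at B3LYP-D3(BJ)/def2-SVP in the gas phase that comes to 13.3 kcal/mol. At this level the overall change is further uphill than the forecaster assumed.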